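`CC(C)/[CH:3]=[CH:7]/[CH2:6][Se@:2](C)=[O:9]`

Which bonds have to be made and broken? C3-O9 forms and C6-Se2 breaks, as you read from this reaction, left to right: `CC(C)/[CH:3]=[CH:7]/[CH2:6][Se@:2](C)=[O:9]>>CC(C)[C@H:3]([CH:7]=[CH2:6])[O:9][Se:2]C`. The step drawn here, read from left to right, is a [2,3]-sigmatropic rearrangement of an allylic sulfoxide or selenoxide (the Mislow-Evans type). What do you start from? An open-chain selenoxide: the selenium atom Se2 is a stereocentre and carries a methyl group, the doubly drawn oxygen O9 and the methylene carbon C6. C6 is joined to C7, and C7 is joined to C3 by a trans double bond. C3 bears one hydrogen and an isopropyl group. What do you end with? An open chain in which O9 bridges C3 and Se2, and Se2 is bonded to O9 and its methyl group. Se2-O9 drops to a single bond. C3-C7 drops to a single bond as well, and C7-C6 rises to a double bond, giving a vinyl group with C6 as its methylene end. C3 is now a stereocentre, with O9, C7, the isopropyl group and its hydrogen around it. The comparison is of electronic energies in the gas phase; one set of geometries, optimised at B3LYP-D3(BJ)/def2-SVP, serves both levels; a reaction energy is the difference between the reactant and the product, each at its lowest located minimum. This step's reaction energy reads -16.2 kcal/mol at M06-2X/def2-TZVP and -15.7 kcal/mol at ωB97M-V/def2-TZVP; that is a shift of +0.5 kcal/mol. In this class, with 139 steps counted, the same change of level shifts the reaction energy by +1.4 kcal/mol in the median, by 0.0 kcal/mol to +2.2 kcal/mol in eight of ten; among those counted, this step lies inside that span. For a further step in this class, the estimate of the reaction energy at ωB97M-V/def2-TZVP is the value at M06-2X/def2-TZVP plus 1.4 kcal/mol, usually to within 1.4 kcal/mol, that span's farthest reach from its median; that margin is on the change of level alone. Applied to this step, the rule turns -16.2 kcal/mol into -14.8 kcal/mol (plus 1.4 kcal/mol); at ωB97M-V/def2-TZVP the calculation gives -15.7 kcal/mol, 0.9 kcal/mol away, inside the margin.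

How often such an estimate holds was counted on some computed cases of the class; for further cases it may hold less often.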